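Notes to self on what a quoted barrier stands for, using the addition of `[CH2:1]=[CH:3][C:8](=[CH2:4])C` to `[O:7]=[CH:9]C1CC1`. Start from the drawings. The diene chain runs C1, C3, C8, C4, with a methyl group on C8. The aldehyde carbon C9 bears a cyclopropyl ring and is double-bonded to O7. In the product `C[C:8]1=[CH:3][CH2:1][O:7][C@H:9](C2CC2)[CH2:4]1`, C4-C9 forms and C1-O7 forms, C8-C3 rises to a double bond, and C4-C8, C3-C1 and C9-O7 each drop to a single bond. The reacting atoms form a ring of six at the transition state, which is endo.

The forecaster reasoned that a carbonyl group with no extra withdrawing group would be a poor partner for the diene. It thought the cyclopropyl group would take some electrophilic character away from C9, while the methyl group was expected to help the diene somewhat. With no Lewis acid, the forecaster expected a barrier somewhat above that of an ordinary all-carbon cycloaddition. For the reaction energy, the forecaster argued that giving up a strong carbon-oxygen pi bond should make the energy release clearly smaller than in the carbocyclic case.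

Convention before any energy: barriers are counted from the separated molecules; unless something else is named they are given in electronic energy, in the gas phase, at ωB97M-V/def2-TZVP//B3LYP-D3(BJ)/def2-SVP. For this saddle point the calculation gives a 27.9 kcal/mol barrier in electronic energy above the separated molecules at ωB97M-V/def2-TZVP//B3LYP-D3(BJ)/def2-SVP in the gas phase. On the barrier, the blind forecast of 29.0 kcal/mol for the barrier in electronic energy above the separated molecules at ωB97M-V/def2-TZVP//B3LYP-D3(BJ)/def2-SVP in the gas phase lies 1.1 kcal/mol over the calculated value and counts as a hit. The blind forecast of -17.0 kcal/mol for the reaction energy in electronic energy between the separate, relaxed molecules of the two sides at ωB97M-V/def2-TZVP//B3LYP-D3(BJ)/def2-SVP in the gas phase lies 7.8 kcal/mol over the calculated value.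

Now the kinds of energy. Zero-point energy is the vibrational energy that a molecule keeps even in its lowest vibrational state. Including it leads to a 29.4 kcal/mol barrier in electronic energy with zero-point energy above the separated molecules at ωB97M-V/def2-TZVP//B3LYP-D3(BJ)/def2-SVP in the gas phase. The next kind is a 28.6 kcal/mol barrier in enthalpy above the separated molecules at ωB97M-V/def2-TZVP//B3LYP-D3(BJ)/def2-SVP in the gas phase. After that comes a 42.2 kcal/mol barrier in free energy (harmonic, 1 atm) above the separated molecules at ωB97M-V/def2-TZVP//B3LYP-D3(BJ)/def2-SVP in the gas phase. Treating the low modes differently: going from electronic energy to free energy (low modes after Grimme, 1 atm) at B3LYP-D3(BJ)/def2-SVP in the gas phase raises the barrier, counted from the separated molecules, by 14.8 kcal/mol. With that treatment and the other standard state, the same saddle point has a 40.8 kcal/mol barrier in free energy (low modes after Grimme, 1 M) above the separated molecules at ωB97M-V/def2-TZVP//B3LYP-D3(BJ)/def2-SVP in the gas phase.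

Then the levels, on unchanged geometries: with the saddle point and the minima on both sides kept as optimised at B3LYP-D3(BJ)/def2-SVP, the barrier in electronic energy above the separated molecules in the gas phase comes to 23.2 kcal/mol at B3LYP-D3(BJ)/def2-SVP, 27.2 kcal/mol at M06-2X/6-311+G(d,p), 20.9 kcal/mol at PBE0-D3(BJ)/def2-SVP, 28.7 kcal/mol at ωB97X-D/def2-TZVP and 27.9 kcal/mol at ωB97M-V/def2-TZVP.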